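A: How high is the barrier when this carbene meets this hydrosilane, and how far does that number differ from one level of theory to another?

B: Let us read the structures before any number. Here is the step as drawn: `C[O:1][C:9]Cl.C[SiH:7](C)c1ccc(F)cc1>>C[O:1][C@H:9](Cl)[Si:7](C)(C)c1ccc(F)cc1`. On the left, C9 has just two neighbours: O1 of a methoxy group, and a chlorine. Si7 carries two methyl groups, a fluorophenyl group and H7. On the right, C9 holds O1, the chlorine, Si7 and the former H7, so two bonds form, C9-Si7 and C9-H7, and one breaks, Si7-H7. As drawn, from left to right, this step is an insertion of a singlet carbene into the Si-H bond of a hydrosilane.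

The saddle point and the minima on both sides were optimised at B3LYP-D3(BJ)/def2-SVP, and every other level here is a single point on those geometries. That leaves three questions. How high does the saddle point stand above the separated molecules? How much energy separates the two sides of the step? And how large is the shift at each level, set against the geometry's own?

Energies are given in electronic energy at B3LYP-D3(BJ)/def2-SVP in the gas phase and a barrier is counted from the separated molecules, unless something else is named. Start with the geometry's own level, which shows a barrier that comes to 5.1 kcal/mol above the separated molecules, in electronic energy at B3LYP-D3(BJ)/def2-SVP in the gas phase. The next single point brings a barrier that comes to 12.2 kcal/mol above the separated molecules, in electronic energy at B3LYP/def2-SVP//B3LYP-D3(BJ)/def2-SVP in the gas phase. Two further single points share one functional and differ in basis set. The first of this pair shows a barrier that comes to 6.4 kcal/mol above the separated molecules, in electronic energy at M06-2X/6-311+G(d,p)//B3LYP-D3(BJ)/def2-SVP in the gas phase. The second of the pair shows a barrier that comes to 7.0 kcal/mol above the separated molecules, in electronic energy at M06-2X/def2-TZVP//B3LYP-D3(BJ)/def2-SVP in the gas phase. Two levels remain. One of them brings a barrier that comes to 3.3 kcal/mol above the separated molecules, in electronic energy at PBE0-D3(BJ)/def2-TZVP//B3LYP-D3(BJ)/def2-SVP in the gas phase. The other brings a barrier that comes to 7.2 kcal/mol above the separated molecules, in electronic energy at ωB97X-D/def2-SVP//B3LYP-D3(BJ)/def2-SVP in the gas phase.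

Now the reaction energies, taken in the same order. The geometry's own level has a -67.2 kcal/mol reaction energy between the separate, relaxed molecules of the two sides, in electronic energy at B3LYP-D3(BJ)/def2-SVP in the gas phase. Next comes a -59.9 kcal/mol reaction energy between the separate, relaxed molecules of the two sides, in electronic energy at B3LYP/def2-SVP//B3LYP-D3(BJ)/def2-SVP in the gas phase. The pair that differs in basis set has a -67.6 kcal/mol reaction energy between the separate, relaxed molecules of the two sides, in electronic energy at M06-2X/6-311+G(d,p)//B3LYP-D3(BJ)/def2-SVP in the gas phase. Its second member has a -65.1 kcal/mol reaction energy between the separate, relaxed molecules of the two sides, in electronic energy at M06-2X/def2-TZVP//B3LYP-D3(BJ)/def2-SVP in the gas phase. The calculation then arrives at a -67.3 kcal/mol reaction energy between the separate, relaxed molecules of the two sides, in electronic energy at PBE0-D3(BJ)/def2-TZVP//B3LYP-D3(BJ)/def2-SVP in the gas phase. The list closes with a -68.6 kcal/mol reaction energy between the separate, relaxed molecules of the two sides, in electronic energy at ωB97X-D/def2-SVP//B3LYP-D3(BJ)/def2-SVP in the gas phase.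

That brings us to the shifts in the barrier, again level by level. Set against B3LYP-D3(BJ)/def2-SVP, B3LYP/def2-SVP//B3LYP-D3(BJ)/def2-SVP raises the barrier, counted from the separated molecules, by 7.1 kcal/mol; both barriers are in electronic energy in the gas phase. Set against B3LYP-D3(BJ)/def2-SVP, M06-2X/6-311+G(d,p)//B3LYP-D3(BJ)/def2-SVP raises the barrier, counted from the separated molecules, by 1.3 kcal/mol; both barriers are in electronic energy in the gas phase. Set against B3LYP-D3(BJ)/def2-SVP, M06-2X/def2-TZVP//B3LYP-D3(BJ)/def2-SVP raises the barrier, counted from the separated molecules, by 1.9 kcal/mol; both barriers are in electronic energy in the gas phase. Set against B3LYP-D3(BJ)/def2-SVP, PBE0-D3(BJ)/def2-TZVP//B3LYP-D3(BJ)/def2-SVP lowers the barrier, counted from the separated molecules, by 1.8 kcal/mol; both barriers are in electronic energy in the gas phase. Set against B3LYP-D3(BJ)/def2-SVP, ωB97X-D/def2-SVP//B3LYP-D3(BJ)/def2-SVP raises the barrier, counted from the separated molecules, by 2.1 kcal/mol; both barriers are in electronic energy in the gas phase.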